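First the bond that forms and the bond that breaks, on this drawing: `[Pd+:3]([c:2]1cccc2cc(Nc3cnc(c(O[C@@H]4CCC[NH:8]C4)n3)C#N)ncc21)(<-[OH:5][B-:4]([OH:1])(O)[c:6]1sccc1)<-[P:7](C(C)(C)C)(C(C)(C)C)C(C)(C)C>>[Pd:3](<-[P:7](C(C)(C)C)(C(C)(C)C)C(C)(C)C)([c:2]1cccc2c1cnc(Nc1nc(c(nc1)C#N)O[C@@H]1CCC[NH:8]C1)c2)([c:6]1sccc1)<-[OH:5][B:4]([OH:1])O`. C6 leaves B4 for Pd3. The step is an aryl transfer from boron to palladium (a transmetalation). Palladium holds C2 of the isoquinoline ring and O5, a hydroxyl oxygen of the borate. Pd3 carries tri-tert-butylphosphine through P7. Boron holds C6 of the thienyl ring, O5, O1 and one further hydroxyl oxygen. C6 already touches Pd3 at the start, though the drawing shows no bond between the two. The coordinates and energies were taken from a neural network potential named OrbMol v2. Out on the isoquinoline, an amino link leads to a pyrazine ring carrying a nitrile and an ether oxygen, and that oxygen leads to a piperidine ring whose nitrogen carries H8. This is one step of the cycle, from a complex treated as already formed.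

The forecaster read the start as a tight ion pair held in one molecule, with a cationic palladium and a borate, and with the thienyl ipso carbon leaning on palladium in the site opposite the phosphine. That preorganised ring through Pd3, O5, B4 and C6 left little to reorganise, so the forecaster pictured a slide of C6 from boron to palladium. The electron-rich thienyl ring could bridge the two centres with its pi system, and the four-coordinate borate held a weak, polarised C6-B4 bond, so the forecaster called the barrier low, with the cost coming from distorting boron and from placing a strong donor opposite the phosphine against the resisting tert-butyl groups. The saddle point was pictured as early to middling. The forecaster then saw the product neutralising the formal charges, leaving a neutral diorganyl palladium and a neutral boric acid still held through O5. In the gas phase that charge annihilation and a strong new palladium-carbon bond looked like a solid payoff, partly offset by two cis carbon groups and a weak dative oxygen link.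

Now the calculation, energies first. Gas-phase electronic energy is meant, measured from the starting form. The step climbs over a barrier of 4.7 kcal/mol. The barrier is that of a single starting conformer. The same saddle point costs 14.6 kcal/mol for the reverse step. The second minimum sits 9.9 kcal/mol below the first. Time to score the forecast on these. On the barrier the forecaster said 8.0 kcal/mol, which is 3.3 kcal/mol too high. The guess for the end minus the start, -18.0 kcal/mol, came out 8.1 kcal/mol too low.

Geometry starts with the two reacting bonds, each followed by its forecast. In the first minimum Pd3-C6 is 2.36 Å, at the transition state 2.13 Å, in the second minimum 2.04 Å. The guess of 2.25 Å for the forming bond at the transition state came out 0.12 Å too long. In the first minimum C6-B4 is 1.66 Å, at the transition state 1.97 Å. The guess of 1.83 Å for the breaking bond at the saddle point was 0.14 Å too short. Next, the shape around the metal. At the transition state the four atoms on Pd3 pair off, C6 across from P7 and O5 across from C2. Boron gets its own line in these notes. The sum of the three oxygen-boron-oxygen angles at B4 reads 343° at the transition state, against 330° in the first minimum and 360° in the second minimum. The remaining links of the ring through palladium, oxygen, boron and carbon come next. In the first minimum Pd3-O5 is 2.16 Å, at the transition state 2.21 Å. The angle Pd3-C6-B4 is 85° in the first minimum and 81° in the transition state. The phosphine arm gets one entry as well. Pd3-P7 is 2.36 Å in the first minimum, 2.40 Å at the saddle and 2.49 Å in the second minimum. A note on the origin of all these numbers, for later reference. The potential imitates ωB97M-V in def2-TZVPD. Last, the far end of the molecule, where the piperidine nitrogen meets the boron hydroxyl groups. The contact H8···O1 is 2.3 Å in the first minimum, 2.3 Å at the transition state and 4.0 Å in the second minimum.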